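We begin with the ring of atoms in which the bonds change, and we read it off the reaction as drawn: `Cl[C:5]#[N+:3][N-:4]c1ccccc1.C1COC([C:2]#[CH:1])O1>>Cl[c:5]1[n:3][n:4](-c2ccccc2)[cH:1][c:2]1C1OCCO1`. As drawn, from left to right, this step is a 1,3-dipolar cycloaddition of a nitrile imine to an alkyne. On the left, C5 carries the chlorine and is joined to N3, N3 is joined to N4, and N4 carries the phenyl group. In the other partner, C1 and C2 are the two alkyne carbons: C1 carries the hydrogen, and C2 carries the ring with two oxygens. Two bonds form, C5-C2 and N4-C1. At the saddle point the reacting atoms C5, N3, N4, C1 and C2 make a ring of five atoms.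

We optimise the saddle point and the minima on both sides at B3LYP-D3(BJ)/def2-SVP in the gas phase, and every other level comes in as a single point on those geometries. How high is the barrier at the geometry's own level? What does each of the other levels give on those geometries? And how far does each one stand from the geometry's own level?

What follows is electronic energy at B3LYP-D3(BJ)/def2-SVP in the gas phase wherever nothing else is named, with each barrier counted from the complex of the two partners. The calculation has a barrier of 4.8 kcal/mol in electronic energy above the complex of the two partners at B3LYP-D3(BJ)/def2-SVP in the gas phase. Next on the board we write a barrier of 7.1 kcal/mol in electronic energy above the complex of the two partners at B3LYP/def2-SVP//B3LYP-D3(BJ)/def2-SVP in the gas phase. Under that goes a barrier of 3.6 kcal/mol in electronic energy above the complex of the two partners at B3LYP-D3(BJ)/6-31G(d)//B3LYP-D3(BJ)/def2-SVP in the gas phase. The line after it holds a barrier of 5.9 kcal/mol in electronic energy above the complex of the two partners at B3LYP/6-31G(d)//B3LYP-D3(BJ)/def2-SVP in the gas phase. Another name on the board brings a barrier of 6.3 kcal/mol in electronic energy above the complex of the two partners at M06-2X/6-31G(d)//B3LYP-D3(BJ)/def2-SVP in the gas phase. The bottom line carries a barrier of 4.9 kcal/mol in electronic energy above the complex of the two partners at PBE0-D3(BJ)/def2-TZVP//B3LYP-D3(BJ)/def2-SVP in the gas phase.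

Now the two ends of the path, and the energy between them, line by line in the same order. We start with a reaction energy of -111.9 kcal/mol in electronic energy between the minima at the two ends of the path at B3LYP-D3(BJ)/def2-SVP in the gas phase. Next we write a reaction energy of -109.5 kcal/mol in electronic energy between the minima at the two ends of the path at B3LYP/def2-SVP//B3LYP-D3(BJ)/def2-SVP in the gas phase. Under that goes a reaction energy of -112.5 kcal/mol in electronic energy between the minima at the two ends of the path at B3LYP-D3(BJ)/6-31G(d)//B3LYP-D3(BJ)/def2-SVP in the gas phase. The line after it holds a reaction energy of -110.0 kcal/mol in electronic energy between the minima at the two ends of the path at B3LYP/6-31G(d)//B3LYP-D3(BJ)/def2-SVP in the gas phase. Another name brings a reaction energy of -119.4 kcal/mol in electronic energy between the minima at the two ends of the path at M06-2X/6-31G(d)//B3LYP-D3(BJ)/def2-SVP in the gas phase. The bottom line carries a reaction energy of -117.7 kcal/mol in electronic energy between the minima at the two ends of the path at PBE0-D3(BJ)/def2-TZVP//B3LYP-D3(BJ)/def2-SVP in the gas phase.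

We return to the barriers and set each line against the geometry's own level, in the same order. On the first line, at B3LYP-D3(BJ)/def2-SVP, in electronic energy, the D3(BJ) dispersion term lowers the barrier, counted from the complex of the two partners, by 2.3 kcal/mol. Next, in electronic energy in the gas phase, the change from B3LYP-D3(BJ)/def2-SVP to B3LYP-D3(BJ)/6-31G(d)//B3LYP-D3(BJ)/def2-SVP lowers the barrier, counted from the complex of the two partners, by 1.2 kcal/mol. Then, in electronic energy in the gas phase, the change from B3LYP-D3(BJ)/def2-SVP to B3LYP/6-31G(d)//B3LYP-D3(BJ)/def2-SVP raises the barrier, counted from the complex of the two partners, by 1.1 kcal/mol. On the line after that, in electronic energy in the gas phase, the change from B3LYP-D3(BJ)/def2-SVP to M06-2X/6-31G(d)//B3LYP-D3(BJ)/def2-SVP raises the barrier, counted from the complex of the two partners, by 1.5 kcal/mol. And on the bottom line of the board, in electronic energy in the gas phase, the change from B3LYP-D3(BJ)/def2-SVP to PBE0-D3(BJ)/def2-TZVP//B3LYP-D3(BJ)/def2-SVP moves the barrier, counted from the complex of the two partners, by 0.1 kcal/mol, which counts as about the same.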